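In the step as drawn, `N#Cc1cccc([C@:8]2(C(F)(F)F)[CH2:7][C:2](=O)[O:4]2)c1>>N#Cc1cccc([C:8](C(F)(F)F)=[O:4])c1.O=[C:2]=[CH2:7]`, two groups sit on C8 besides the ring bonds: a trifluoromethyl group and a benzene ring with a cyano group meta to the point of attachment.

The step drawn here, read from left to right, is a [2+2] cycloreversion of a beta-lactone to a ketene and a carbonyl compound.

The ring of the starting lactone, `N#Cc1cccc([C@:8]2(C(F)(F)F)[CH2:7][C:2](=O)[O:4]2)c1`, has four members. Within it, C8 is bonded to C7 and to O4, and the drawing gives C8 a defined configuration. C7 is a methylene carbon with two hydrogens, and it links C8 to C2. C2 is the carbonyl carbon of the lactone: it carries an oxygen outside the ring, and its single bond to O4 closes the ring.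

The right-hand side holds two separate molecules. One is the ketone `N#Cc1cccc([C:8](C(F)(F)F)=[O:4])c1`, with C8 as its carbonyl carbon and O4 as its carbonyl oxygen; the trifluoromethyl group and the cyano-bearing ring are the two groups on that carbonyl carbon. The other is ketene, `O=[C:2]=[CH2:7]`, a chain of three heavy atoms with the methylene carbon C7 at one end, C2 in the middle and oxygen at the other end.

Two bonds break: C7-C8 and O4-C2. C8-O4 rises to a double bond, and C7-C2 rises to a double bond. The right-hand side joins no new pair of atoms: each of those two double bonds stands between atoms that are already single-bonded in the lactone.

The comparison is of electronic energies in the gas phase; by reaction energy is meant the difference between the separate, relaxed molecules of the two sides; one set of geometries, optimised at B3LYP-D3(BJ)/def2-SVP, serves both levels. This step's reaction energy is 31.0 kcal/mol at M06-2X/def2-TZVP and 32.6 kcal/mol at ωB97M-V/def2-TZVP: the reaction energy shifts by +1.6 kcal/mol. Within the class, over 167 counted steps, shifts run from +1.0 kcal/mol to +2.1 kcal/mol in eight cases of ten, with a median of +1.6 kcal/mol; this step is among those counted and lies inside that span. For a further step in this class, the class's rule gives that step's reaction energy at ωB97M-V/def2-TZVP as the one at M06-2X/def2-TZVP plus 1.6 kcal/mol, usually to within 0.6 kcal/mol, that span's farthest reach from its median; it is the shift's spread that the margin measures: how near either level comes to the true value is another matter. On this step 31.0 kcal/mol plus 1.6 kcal/mol gives 32.6 kcal/mol, which is the value computed at ωB97M-V/def2-TZVP to the tenth.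

How often such an estimate holds was counted on some computed cases of the class; for further cases it may hold less often.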